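`CC[NH+:9](CC)[BH3-:5].C[N:4]=[CH2:6]`

Two ethyl groups sit on N9 in the amine borane, a methyl group sits on N4 in the imine, and C6 is the methylene end of that imine. The step as drawn is `CC[NH+:9](CC)[BH3-:5].C[N:4]=[CH2:6]>>CC[N:9](CC)[BH2:5].C[NH:4][CH3:6]`.

The step drawn here, read from left to right, is a transfer of two hydrogens from an amine borane to an imine.

Which molecules stand on each side? On the left are the amine borane `[BH3-:5][NH+:9](CC)CC`, drawn with a formal positive charge on N9 and a formal negative charge on B5, and the imine `C=NC`. On the right are diethylaminoborane `BN(CC)CC`, drawn with no formal charges, and dimethylamine `CNC`.

Which bonds are gone from the left side? H9-N9 breaks, and B5-H5 breaks. H9 is the one hydrogen on N9, and H5 is one of three hydrogens on B5.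

Which bonds are new on the right side? H9-N4 forms, and H5-C6 forms. C6-N4 drops to a single bond. H9 now stands on the imine nitrogen, and H5 on the imine carbon, which is a methyl carbon in the product.

A single level serves throughout, B3LYP-D3(BJ)/def2-SVP in the gas phase, for geometries and harmonic frequencies too; in this class two molecules become two others; both reaction energies are taken between the separate, relaxed molecules of the two sides, the reactant side's energy being taken off the product side's; 298.15 K, every species an ideal gas at 1 atm.

This step has an electronic reaction energy of -28.8 kcal/mol; in free energy it stands at -27.5 kcal/mol: a correction of +1.3 kcal/mol.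

Across all classes, over 2,071 computed steps in which two molecules become two others (none larger than 23 non-hydrogen atoms), around a median of +1.9 kcal/mol, four in five of the corrections lie from +0.1 kcal/mol to +3.7 kcal/mol; where no class is known, add 1.9 kcal/mol to the electronic reaction energy and keep a margin of 1.8 kcal/mol. A step run backwards has the opposite correction, though, so that estimate holds only for steps like those counted.

In this one class 127 steps are counted: median correction +1.8 kcal/mol, four fifths of them between +1.1 kcal/mol and +2.8 kcal/mol; this step's own correction lies inside that range.

Knowing the class sharpens the estimate: add 1.8 kcal/mol to the electronic reaction energy of a further step to reach the one in free energy, margin 1.0 kcal/mol (how far that range reaches from its median); what the margin covers is the correction's spread, not the error of a reaction energy.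

This step by the coarser rule: -26.9 kcal/mol, against -27.5 kcal/mol from the calculation, a gap of 0.6 kcal/mol, inside that rule's margin of 1.8 kcal/mol.

With the class known, -28.8 kcal/mol plus 1.8 kcal/mol comes to -27.0 kcal/mol, which leaves 0.5 kcal/mol to the computed -27.5 kcal/mol, inside the class's margin of 1.0 kcal/mol; on this step the class's rule is the closer of the two.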